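The forecaster thought first of a group hopping from one nitrogen of a nitrogen-carbon-nitrogen unit to the other. The reaction is `C/[N:1]=[C:2](/C)[N:4](C)[CH2:6]O>>C[N:1](/[C:2](C)=[N:4]/C)[CH2:6]O`. As drawn, the reactant `C/[N:1]=[C:2](/C)[N:4](C)[CH2:6]O` has the hydroxymethyl carbon C6 on N4, with N1 doubly bonded to C2. In the product `C[N:1](/[C:2](C)=[N:4]/C)[CH2:6]O` C6 is bonded to N1, and the double bond to C2 belongs to N4. Between the two pictures C6-N1 forms and C6-N4 breaks. The four reacting atoms N1, C2, N4 and C6 make up a ring of four at the saddle point.

The forecaster reasoned that the two sides are nearly the same compound, since each nitrogen and the central carbon carry a methyl group. It reasoned that the step should therefore cost or release almost nothing. From that balance the forecaster concluded that the transition state would be central. It expected the forming and the breaking bond to be almost equal in length there, and it guessed the breaking one to be slightly the longer. The forecaster argued that the receiving nitrogen would be the better nucleophile of the two.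

On the barrier, the forecaster judged a shift of an alkyl group through a four-membered arrangement to be electronically disfavoured. It pictured the migrating carbon squeezed between two nitrogen lone pairs, and it thought that the carbon would take on some positive character. The forecaster thought that the oxygen on C6 could help by donating a lone pair, and that the nitrogen lone pairs could help too. It expected the orbital mismatch to keep the climb high all the same.

Now the geometry of the saddle point. The calculation gives lengths of 2.33 Å for C6-N1 and 2.19 Å for C6-N4 at the transition state. The guess that the breaking bond would be slightly the longer does not hold. For what comes next on bonding, by bond order is meant the Wiberg bond order in the IAO basis, by charge the IAO charge, at B3LYP-D3(BJ)/def2-SVP on the data set's geometries. The calculation gives C6-N1 with a bond order of 0.28 at the transition state and C6-N4 with a bond order of 0.38. On how far each has come: C6-N1 stands at 28% of its change in bond order, and C6-N4 stands at 64% of its change in bond order. For the pair, on average the two forming and breaking bonds stand at 46% of their change in bond order. In the three-atom unit the calculation gives N4-C2 with a bond order of 1.37 and C2-N1 with a bond order of 1.55. The charges it gives are C6 with a charge of 0.09 e, N4 with a charge of -0.40 e and N1 with a charge of -0.36 e.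

The question of height is what remains. For the energies, the level is B3LYP-D3/TZVP in the gas phase and the energies are given in electronic energy, unless something else is named; a barrier is counted from the reactant as the data set optimised it on its own. The RGD1 data set gives the energies, at B3LYP-D3/TZVP; ours, on the set's geometries, are the bond orders and charges, at B3LYP-D3(BJ)/def2-SVP; the set assigned the saddle point to this reaction with a trained classifier, and it reports no path followed from it at a DFT level. The calculation gives a 65.4 kcal/mol barrier in electronic energy at B3LYP-D3/TZVP in the gas phase (above the reactant as the data set optimised it on its own). Between the two sides it gives a 0.0 kcal/mol reaction energy in electronic energy at B3LYP-D3/TZVP in the gas phase (between the molecules of the two sides, each as the data set optimised it on its own). For the way back it gives a reverse barrier in electronic energy at B3LYP-D3/TZVP in the gas phase (above the product as the data set optimised it on its own) that comes to 65.4 kcal/mol.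

The verdicts can be taken item by item. On the look of the saddle point: the blind forecast that the transition state would be central holds: the transition state is central. On the forming bond: the blind forecast of 2.05 Å for C6-N1 at the transition state was 0.28 Å too short. On the breaking bond: the forecast of 2.10 Å for C6-N4 was 0.09 Å too short, which counts as a hit. On the height: the blind forecast of 40.0 kcal/mol for the barrier in electronic energy at B3LYP-D3/TZVP in the gas phase (above the reactant as the data set optimised it on its own) was 25.4 kcal/mol too low.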